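`O=[N+]([O-])c1ccc([C:6]2=[CH:7][CH:8]=[CH:4][CH2:3][S:9]2)cc1`

S9-C3 is the bond that has to break in `O=[N+]([O-])c1ccc([C:6]2=[CH:7][CH:8]=[CH:4][CH2:3][S:9]2)cc1>>O=[N+]([O-])c1ccc([C:6](/[CH:7]=[CH:8]\[CH:4]=[CH2:3])=[S:9])cc1`, and the right side has no bond between atoms that are unbonded on the left. The step drawn here, read from left to right, is a six-electron ring opening of a 2H-thiopyran, in which the bond from sulfur to the saturated ring carbon breaks, to an open-chain thiocarbonyl compound with a cis middle double bond. The left-hand molecule is a six-membered ring of five carbons and one sulfur, and it carries one substituent, a phenyl ring with a nitro group para to its point of attachment. Going round from sulfur, the ring reads S9, C6, C7, C8, C4, C3, with double bonds between C6 and C7 and between C8 and C4. The aryl group stands on C6, which has no hydrogen. C3 has two hydrogens, and C7, C8 and C4 have one each. S9 is a ring sulfur with two single bonds, one to C3 and one to C6. The right-hand molecule has no sulfur-containing ring: it is an open chain that runs C3, C4, C8, C7, C6 and ends in S9 on C6. S9-C6 rises to a double bond, and S9 has C6 as its one partner. C7-C6 drops to a single bond. C8-C7 rises to a double bond. C4-C8 drops to a single bond. C3-C4 rises to a double bond. C3 is a terminal methylene on the right. C6 on the right is the thiocarbonyl carbon, bonded to S9, C7 and the aryl group. The geometries come from B3LYP-D3(BJ)/def2-SVP and stay the same at both levels; reaction energies are differences between the reactant and the product, each at its lowest located minimum; electronic energies in the gas phase are used throughout. From B3LYP/def2-SVP to B3LYP-D3(BJ)/def2-SVP this step's reaction energy goes from 14.9 kcal/mol to 15.2 kcal/mol; the shift is +0.3 kcal/mol. In this class, with 290 steps counted, the shift has its median at +2.7 kcal/mol; +1.4 kcal/mol to +4.0 kcal/mol holds eight of ten; this step, one of those counted, lies under that span. As to a further step of the class, the class's rule gives that step's reaction energy at B3LYP-D3(BJ)/def2-SVP as the one at B3LYP/def2-SVP plus 2.7 kcal/mol, usually to within 1.3 kcal/mol (how far that span reaches from its median); such a margin covers the move from one level to the other and says nothing of the error left at the second. This step by the rule: 14.9 kcal/mol plus 2.7 kcal/mol comes to 17.6 kcal/mol, where B3LYP-D3(BJ)/def2-SVP gives 15.2 kcal/mol, 2.4 kcal/mol away, outside the margin.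

How often such an estimate holds was counted on some computed cases of the class; for further cases it may hold less often.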